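`CCC[S@@:6](=[O:3])[S:1][CH3:4]`

I start at the sulfur atoms. S6 carries a propyl chain, the oxygen O3 by a double bond, and S1. S1 carries the carbon C4, and H4 is one of the hydrogens on C4. So the chain O3, S6, S1, C4 links the oxygen to the carbon that holds H4. The step as drawn is `CCC[S@@:6](=[O:3])[S:1][CH3:4]>>CCC[S:6][OH:3].[S:1]=[CH2:4]`.

Now I follow the atoms. O3 takes H4. H4-O3 forms and H4-C4 breaks. S1-S6 breaks as well. C4-S1 rises to a double bond. S6-O3 drops to a single bond. I get two molecules from one. At the saddle point the reacting atoms H4, O3, S6, S1 and C4 form a ring of five atoms. The step drawn here, read from left to right, is a syn elimination of a thiosulfinate over five centres, giving a thiocarbonyl compound and a sulfenic acid.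

Next I fix the geometries. The saddle point and the minima on both sides were optimised at B3LYP-D3(BJ)/def2-SVP. Each other level is a single point on those geometries. Unless the sentence names something else, read every energy as electronic energy at B3LYP-D3(BJ)/def2-SVP in the gas phase and every barrier as measured from the reactant at its lowest located minimum.

I have three questions now. What does a change of level do to the barrier? How high is the barrier at each level? What is the energy between the two sides at each level?

I take the shifts one level at a time. With B3LYP-D3(BJ)/def2-SVP as the reference, M06-2X/6-31G(d)//B3LYP-D3(BJ)/def2-SVP gives a barrier, counted from the reactant at its lowest located minimum, that is 5.0 kcal/mol higher, in electronic energy in the gas phase. I note that and go on to the remaining level. With B3LYP-D3(BJ)/def2-SVP as the reference, ωB97M-V/def2-TZVP//B3LYP-D3(BJ)/def2-SVP gives a barrier, counted from the reactant at its lowest located minimum, that is 10.1 kcal/mol higher, in electronic energy in the gas phase.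

Now the barriers themselves, level by level in the same order. On the geometries optimised at B3LYP-D3(BJ)/def2-SVP, the saddle point's and those of the minima on both sides, the barrier in electronic energy above the reactant at its lowest located minimum in the gas phase comes to 17.7 kcal/mol at B3LYP-D3(BJ)/def2-SVP, 22.7 kcal/mol at M06-2X/6-31G(d) and 27.8 kcal/mol at ωB97M-V/def2-TZVP.

That leaves the third question, with the reactant on one side and the two product molecules on the other. I begin again at the geometry's own level, where the calculation has a reaction energy that comes to 21.8 kcal/mol in electronic energy between the separate, relaxed molecules of the two sides at B3LYP-D3(BJ)/def2-SVP in the gas phase. Next comes a reaction energy that comes to 19.8 kcal/mol in electronic energy between the separate, relaxed molecules of the two sides at M06-2X/6-31G(d)//B3LYP-D3(BJ)/def2-SVP in the gas phase. I end with a reaction energy that comes to 25.5 kcal/mol in electronic energy between the separate, relaxed molecules of the two sides at ωB97M-V/def2-TZVP//B3LYP-D3(BJ)/def2-SVP in the gas phase.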